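The bonds that have to change in `O=[C:3]1[CH2:7][C@:2](c2ccccn2)(C(F)(F)F)[O:9]1>>O=[C:3]=[O:9].FC(F)(F)[C:2](c1ccccn1)=[CH2:7]` are four: C7-C3 breaks, C2-O9 breaks, C7-C2 rises to a double bond, and O9-C3 rises to a double bond. The step drawn here, read from left to right, is a loss of carbon dioxide from a beta-lactone ([2+2] cycloreversion to an alkene). The reactant `O=[C:3]1[CH2:7][C@:2](c2ccccn2)(C(F)(F)F)[O:9]1` holds a four-membered ring of C3, C7, C2 and O9, and all four bonds of that ring are the four just named. The two bonds that break, C7-C3 and C2-O9, share no atom. The two that gain in order, C7-C2 and O9-C3, also share no atom, and each joins an atom of one breaking bond to an atom of the other. C3 is the carbonyl carbon of the ring: it bears a doubly bonded oxygen outside the ring, a single bond to O9 and a single bond to C7. O9 is the ring oxygen, with single bonds to C3 and C2. C7 is a methylene carbon with two hydrogens, placed between C3 and C2. C2 is the stereocentre of the molecule and carries no hydrogen; its four bonds go to O9, to C7, to a trifluoromethyl group and to a pyridine ring, attached through the ring carbon next to its nitrogen. None of the bonds within the trifluoromethyl group or the pyridine ring is among the four that change, and both groups stay on C2. The products are two molecules: `O=[C:3]=[O:9]`, in which C3 bears two double bonds to oxygen, and the alkene `[CH2:7]=[C:2](c1ccccn1)C(F)(F)F`, in which a new double bond joins the methylene end C7 to C2, now a carbon with three neighbours and no stereocentre. B3LYP-D3(BJ)/def2-SVP for energies, geometries and harmonic frequencies alike, an ideal gas at 298.15 K and 1 atm; in this class one molecule passes through the saddle point, and barriers count from the reactant at its lowest located minimum. From electronic to Gibbs free energy a barrier adds three changes: zero-point energy, thermal enthalpy, and entropy times minus the temperature. This reaction's barrier: 38.6 kcal/mol in electronic energy, 36.1 kcal/mol in free energy; the correction is -2.5 kcal/mol. The entropy term alone comes to -0.6 kcal/mol: a single molecule keeps its translation and nearly all its rotation on the way to the saddle point. 170 reactions counted for the class: a median correction of -2.9 kcal/mol, four in five between -3.4 kcal/mol and -2.3 kcal/mol; here it lies inside that range. A margin of 0.6 kcal/mol around the electronic barrier less 2.9 kcal/mol took in at least four in five of these reactions: keep it for a further reaction. What the median correction gives here, 35.7 kcal/mol, misses the computed 36.1 kcal/mol by 0.4 kcal/mol: inside the margin. With the geometries unchanged, a better level, ωB97M-V/def2-TZVP, gives this step an electronic barrier of 47.1 kcal/mol.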